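`C[N:5](C)[CH:2](C)[N:4]=[C:8](N)N`

The ring in question has four atoms, N5, C2, N4 and C8, and it belongs to the saddle point of this step: `C[N:5](C)[CH:2](C)[N:4]=[C:8](N)N>>C[N:5](C)[C:8](N)(N)/[N:4]=[CH:2]/C`. A careful reader compares the two sides atom by atom. On the left, C2 carries a hydrogen, a methyl group, the dimethylamino nitrogen N5 and the nitrogen N4. N4 is doubly bonded to C8, which bears two amino groups. On the right, N5 is bonded to C8, and C2 has kept its methyl group and its hydrogen. The N5-C8 bond forms and C2-N5 breaks. C8-N4 drops to a single bond, and C2-N4 rises to a double bond. So the dimethylamino group has moved from C2 to C8.

The drawing gives no height for this step. What has to be known for a height to mean anything? The structures, to begin with: the saddle point and the minima on both sides were optimised at B3LYP-D3(BJ)/def2-SVP, and every other level here is a single point on those same structures. The zero and the kind of energy must be known too. Barriers are counted from the minimum at the reactant end of the path; unless something else is named they are given in electronic energy, in the gas phase, at B3LYP-D3(BJ)/def2-SVP. How high, then, is the step at the level that found the structures? The calculation arrives at a 58.7 kcal/mol barrier in electronic energy above the minimum at the reactant end of the path at B3LYP-D3(BJ)/def2-SVP in the gas phase.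

How much of that number belongs to the level? Three further levels can be asked. The first of them gives the step a 60.6 kcal/mol barrier in electronic energy above the minimum at the reactant end of the path at B3LYP/def2-SVP//B3LYP-D3(BJ)/def2-SVP in the gas phase. The second answer is a 59.9 kcal/mol barrier in electronic energy above the minimum at the reactant end of the path at M06-2X/def2-TZVP//B3LYP-D3(BJ)/def2-SVP in the gas phase. With the third, the step comes out with a 58.3 kcal/mol barrier in electronic energy above the minimum at the reactant end of the path at ωB97M-V/def2-TZVP//B3LYP-D3(BJ)/def2-SVP in the gas phase.

The two ends of the path deserve the same questioning. What separates them? The structures' own level returns a 15.6 kcal/mol reaction energy in electronic energy between the minima at the two ends of the path at B3LYP-D3(BJ)/def2-SVP in the gas phase. In the same order of levels, next stands a 16.5 kcal/mol reaction energy in electronic energy between the minima at the two ends of the path at B3LYP/def2-SVP//B3LYP-D3(BJ)/def2-SVP in the gas phase. Then comes a 14.8 kcal/mol reaction energy in electronic energy between the minima at the two ends of the path at M06-2X/def2-TZVP//B3LYP-D3(BJ)/def2-SVP in the gas phase. The last entry is a 14.0 kcal/mol reaction energy in electronic energy between the minima at the two ends of the path at ωB97M-V/def2-TZVP//B3LYP-D3(BJ)/def2-SVP in the gas phase.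

That leaves the differences in the barrier, each counted against the level of the structures. What does the dispersion term do? At B3LYP-D3(BJ)/def2-SVP, in electronic energy, the D3(BJ) dispersion term lowers the barrier, counted from the minimum at the reactant end of the path, by 1.8 kcal/mol. What does the next name do? In electronic energy in the gas phase, the change from B3LYP-D3(BJ)/def2-SVP to M06-2X/def2-TZVP//B3LYP-D3(BJ)/def2-SVP raises the barrier, counted from the minimum at the reactant end of the path, by 1.2 kcal/mol. And the last name? In electronic energy in the gas phase, the change from B3LYP-D3(BJ)/def2-SVP to ωB97M-V/def2-TZVP//B3LYP-D3(BJ)/def2-SVP moves the barrier, counted from the minimum at the reactant end of the path, by 0.4 kcal/mol, which counts as about the same.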